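`N/[C:3](=[N:1]\O)[O:9][CH:8]=O`

Start with the ring in which the bonds change: at the saddle point the reacting atoms C3, N1, C8 and O9 form a ring of four atoms. You read the reaction from its drawing: `N/[C:3](=[N:1]\O)[O:9][CH:8]=O>>N[C:3]([N:1](O)[CH:8]=O)=[O:9]`. A class here gathers steps in which the same bonds change; in this step a carbon-nitrogen bond forms, a carbon-oxygen bond breaks, a carbon-oxygen single bond becomes a double bond and a carbon-nitrogen double bond becomes a single bond; its fellow members are steps that start from one molecule, from two public data sets, recomputed here. The sorting looks at the changing bonds and at which of them share an atom, at nothing beyond in the molecule; the members hold up to 9 non-hydrogen atoms.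

What is the molecule on the left? C3 carries an amino group, a double bond to N1 and a single bond to O9. N1 bears a hydroxy group besides C3. O9 is a bridging oxygen that joins C3 to C8, and C8 is a formyl carbon, with one hydrogen and a doubly bonded oxygen. Which atoms have to find each other across the ring? N1 and C8 share no bond in the drawing; C3 and O9 lie on the chain between them. Look at the formyl carbon: C8-N1 forms and C8-O9 breaks. On the other side of the ring, C3-O9 rises to a double bond and C3-N1 drops to a single bond. What is new in the molecule on the right? The formyl group stands on N1, which now has three single bonds: to C3, to its hydroxy oxygen and to C8. O9 is a carbonyl oxygen on C3, and the product is a urea.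

In this class one molecule passes through the saddle point; level, geometries and harmonic frequencies: B3LYP-D3(BJ)/def2-SVP, gas phase; both barriers count from the minimum at the reactant end of the path. At absolute zero the vibrations still hold energy, the zero-point energy; its change up to the saddle point corrects the electronic barrier. This step's barrier is 22.8 kcal/mol in electronic energy and 22.1 kcal/mol with zero-point energy: a correction of -0.7 kcal/mol. Four in five of 46 counted steps of the class show a correction from -3.1 kcal/mol to -1.1 kcal/mol, median -2.1 kcal/mol; this step's correction lies over that range. An estimate for a further step of the class: its electronic barrier with 2.1 kcal/mol taken off, give or take 1.0 kcal/mol; at least four counted steps in five bear that out. Applied here the rule yields 20.7 kcal/mol, the calculation 22.1 kcal/mol; that leaves 1.4 kcal/mol, which is outside the margin.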